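I start with what is drawn. One molecule is `Br[C:9]([CH:1]=[CH2:5])=[CH2:3]`. Bromine sits on C9. C9 is double-bonded to the methylene end C3 and singly bonded to C1, and C1 is double-bonded to the methylene end C5. I read that as a diene with one group on it. The partner is `N#C[C:2](C#N)=[CH2:4]`. Two cyano groups sit on C2, and C4 is a plain methylene end with nothing on it. I read that as a dienophile. I commit to a ring closure between them: the product has a six-membered ring.

Now the fork. Each diene end can meet either end of the partner, and I see exactly two pairings. On the meta path C5-C4 and C3-C2 form, and the product is `N#C[C:2]1(C#N)[CH2:4][CH2:5][CH:1]=[C:9](Br)[CH2:3]1`. On the para path C5-C2 and C3-C4 form, and the product is `N#C[C:2]1(C#N)[CH2:5][CH:1]=[C:9](Br)[CH2:3][CH2:4]1`. I check the ring in each drawing. In the meta product, C3 alone stands between C2 and the bromine-bearing C9. In the para product, two ring atoms stand between them on either side. In both drawings C1-C9 rises to a double bond, and C5-C1 and C9-C3 drop to single bonds. C4-C2 drops to a single bond as well.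

What would one expect from the structures alone? The forecaster reasoned that C4 would be the electrophilic end of the dienophile. It reasoned that the lone pairs of bromine would feed into the diene and enlarge its orbital coefficient at C3. The forecaster judged that C3 with C4 would be the electronically matched pairing, with C5 closing onto C2. The meta pairing would bring C4 to the less activated end C5, and it would push C2 toward C3 beside the bromine-bearing carbon. The forecaster expected that the para path would have the lower barrier. The forecaster judged that bromine would be only a modest donor, and that the preference should be real but not large.

Here the level is ωB97M-V/def2-TZVP//B3LYP-D3(BJ)/def2-SVP in the gas phase, energies are told in electronic energy and a barrier is measured from the separated molecules, save where something else is named. Concerning the two barriers, the blind forecast that the para path would have the lower barrier holds: the barrier in electronic energy above the separated molecules at ωB97M-V/def2-TZVP//B3LYP-D3(BJ)/def2-SVP in the gas phase on the para path, 13.9 kcal/mol, is lower than that on the meta path, 16.0 kcal/mol. The blind forecast of 1.5 kcal/mol for the gap by which the para path would lie below the other, both barriers taken in electronic energy above the separated molecules at ωB97M-V/def2-TZVP//B3LYP-D3(BJ)/def2-SVP in the gas phase, came out 0.6 kcal/mol too small, which counts as a hit.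

I write the gap down as the calculation has it: the barrier in electronic energy above the separated molecules at ωB97M-V/def2-TZVP//B3LYP-D3(BJ)/def2-SVP in the gas phase of the para path lies 2.1 kcal/mol below that of the meta path. The para path is favoured over the meta path, of the paths computed.

Next I walk each path to its saddle point and ask how the two new bonds stand there. By bond order is meant the Wiberg bond order in the IAO basis, by charge the IAO charge, at B3LYP-D3(BJ)/def2-SVP. The reacting atoms form a ring of six atoms at each transition state. On the meta path the optimised structure has C5-C4 at 2.03 Å and C3-C2 at 2.61 Å at the meta transition state. At the meta transition state, C3-C2 is less advanced than C5-C4. On the para path the optimised structure has C5-C2 at 2.79 Å and C3-C4 at 2.00 Å at the para transition state. C3-C4 is further along than C5-C2 at the para transition state. I place both saddle points on their paths: the transition state is early in both paths.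

I turn to the two ends of the diene. The end away from bromine comes up now: the charge on C5 at the meta transition state, -0.24 e, and that at the para transition state, -0.22 e, are about the same. The end beside the bromine-bearing carbon is next: the charge on C3 at the meta transition state, -0.23 e, is more positive than that at the para transition state, -0.26 e.

What about the two products? The reaction energy in electronic energy between the separate, relaxed molecules of the two sides at ωB97M-V/def2-TZVP//B3LYP-D3(BJ)/def2-SVP in the gas phase on the meta path, -47.6 kcal/mol, and that on the para path, -48.0 kcal/mol, are about the same.

One more comparison of barriers remains. The barrier in electronic energy above the separated molecules at B3LYP-D3(BJ)/def2-SVP in the gas phase on the meta path, 9.0 kcal/mol, is higher than that on the para path, 6.4 kcal/mol.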